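Student: How high is the barrier for this rearrangement, and how does the number depend on the level of theory at which it is quoted?

Tutor: Let us begin with the drawn structure of the reactant, `C[C:3](=O)[C:2](C)(C)N=[C:1]=[O:5]`. C2 is a quaternary carbon. It carries two methyl groups, the nitrogen of the isocyanate group and the acetyl carbon C3, which has its own methyl group and its own carbonyl oxygen. C1 is the isocyanate carbon, held between that nitrogen and the terminal oxygen O5.

Now look at the product, `C[C:3](=O)[O:5][C:1]1=N[C:2]1(C)C`. The acetyl carbon is bonded to the oxygen that was the isocyanate's, and the acetyl group is part of an acetate ester. C2 is joined to C1. Both are bonded to the same nitrogen. The product has a three-membered ring of two carbons and one nitrogen. Written bond by bond: C2-C1 forms, C3-O5 forms, C2-C3 breaks, and C1-O5 drops to a single bond.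

At the saddle point the reacting atoms C1, C2, C3 and O5 form a ring of four atoms. What does it cost to carry the acetyl group across in this way while the small ring closes? And how does the answer differ when the same structures are evaluated at another level?

A convention is needed ahead of any energy: the level is B3LYP-D3(BJ)/def2-SVP in the gas phase and the energies are given in electronic energy, unless something else is named; a barrier is counted from the minimum at the reactant end of the path. The other levels are single points on the structures optimised there.

Going through the levels by name, the geometry's own and then the two others, the barrier in electronic energy above the minimum at the reactant end of the path in the gas phase, always with the saddle point and the minima on both sides as optimised at B3LYP-D3(BJ)/def2-SVP, comes to 80.0 kcal/mol at B3LYP-D3(BJ)/def2-SVP, 81.0 kcal/mol at B3LYP/def2-SVP and 78.0 kcal/mol at ωB97M-V/def2-TZVP.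

For the energy of the product relative to the reactant, the geometry's own level yields a reaction energy of 40.0 kcal/mol in electronic energy between the minima at the two ends of the path at B3LYP-D3(BJ)/def2-SVP in the gas phase.

The second level returns a reaction energy of 37.7 kcal/mol in electronic energy between the minima at the two ends of the path at B3LYP/def2-SVP//B3LYP-D3(BJ)/def2-SVP in the gas phase.

The third has a reaction energy of 36.7 kcal/mol in electronic energy between the minima at the two ends of the path at ωB97M-V/def2-TZVP//B3LYP-D3(BJ)/def2-SVP in the gas phase.

As for the shift of the barrier, going from B3LYP-D3(BJ)/def2-SVP to ωB97M-V/def2-TZVP//B3LYP-D3(BJ)/def2-SVP, in electronic energy in the gas phase, lowers the barrier, counted from the minimum at the reactant end of the path, by 2.0 kcal/mol.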